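`C[C:4]#[N+:9][O-:3].C[C@@H](Br)[CH:2]=[O:6]`

Notes to self. Groups at the reacting atoms: a methyl group sits on C4, and next to C2 stands a carbon bearing bromine, a methyl group and a hydrogen. The reaction as drawn: `C[C:4]#[N+:9][O-:3].C[C@@H](Br)[CH:2]=[O:6]>>C[C@@H](Br)[C@H:2]1[O:3][N:9]=[C:4](C)[O:6]1`. As drawn, from left to right, this step is a 1,3-dipolar cycloaddition of a nitrile oxide to a carbonyl group. In the nitrile oxide, C4 is joined to N9 by a triple bond; N9 carries the positive formal charge and O3 the negative one. In the aldehyde, C2 carries one hydrogen and is double-bonded to O6. Two bonds form: C4-O6 and O3-C2. O6-C2 drops to a single bond, and C4-N9 is drawn as a double bond in the product. New in the product is a five-membered ring, where C4 bears the methyl group and C2 bears its hydrogen and the bromine-bearing carbon; both formal charges are gone. On geometries from B3LYP-D3(BJ)/def2-SVP throughout: electronic energies in the gas phase, with barriers from the separated molecules. +0.5 kcal/mol: by so much this step's barrier moves from B3LYP-D3(BJ)/def2-SVP, 8.8 kcal/mol, to ωB97M-V/def2-TZVP, 9.3 kcal/mol. In its class, 69 steps computed alike, the same change comes to +2.2 kcal/mol in the median and to between +1.5 kcal/mol and +3.0 kcal/mol in eight of ten: this step lies under the lower end of that span. For a next step computed alike expect the barrier at ωB97M-V/def2-TZVP within 0.8 kcal/mol of its barrier at B3LYP-D3(BJ)/def2-SVP plus the class's median: it held in eight of ten or more of these steps. With nothing added this step's barriers at B3LYP-D3(BJ)/def2-SVP and at ωB97M-V/def2-TZVP lie 0.5 kcal/mol apart; the sum with the median, 11.0 kcal/mol, is 1.7 kcal/mol off, outside the allowance; here the barrier at B3LYP-D3(BJ)/def2-SVP taken as it is lies nearer than the sum. This step belongs to the 69 steps counted.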